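The question: for the step `c1ccc([C:3]#[N+:7][S-:8])cc1.C/[CH:6]=[CH:2]/c1ccco1>>C[C@H:6]1[S:8][N:7]=[C:3](c2ccccc2)[C@@H:2]1c1ccco1`, how high is the barrier and what does the transition state look like?

The forecaster could see the two structures, the bonds that change, the level and the medium. It could see no number of the calculation, neither an energy nor a length nor a bond order. The step drawn here, read from left to right, is a 1,3-dipolar cycloaddition of a nitrile sulfide to an alkene. Partner A is `[S-:8][N+:7]#[C:3]c1ccccc1`, which bears C3, N7 and S8, and partner B is `C/[CH:6]=[CH:2]/c1ccco1`, which bears C2 and C6.

The drawn structures give the following. In partner A, N7 stands between C3 and S8, and C3 carries a phenyl ring. C3 and N7 share a triple bond, N7 has a formal positive charge and S8 a formal negative one. In partner B, C2 carries a furan ring and C6 a methyl group, and the two carbons share a trans double bond. Two bonds form, C3-C2 and S8-C6. C2-C6 drops to a single bond, and C3-N7 drops to a double bond. The product as drawn holds a five-membered ring made of sulfur, nitrogen and three carbon atoms.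

The forecaster began with the overall change. The forecaster reasoned that the step should be strongly downhill, since a high-energy, short-lived dipole with a weak sulfur-nitrogen link would give way to the ring. It concluded that the transition state should come early and that little bond formation should be needed to reach it.

The lengths came next in its reasoning. The forecaster argued that a bond between two small atoms such as C3 and C2 should be well advanced at the transition state. It expected S8-C6 to stay long at that point because of the large covalent radius of sulfur.

The height of the barrier was the last matter. The forecaster assumed that the trans alkene and the loss of furyl conjugation would add some cost. It reasoned that the furyl and methyl groups should make the alkene more nucleophilic toward the dipole carbon, and that this should ease the climb from the weakly bound complex.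

Now the calculation. The path has a single stage. Unless something else is named, an energy here is a free energy (low modes after Grimme, 1 M) at ωB97M-V/def2-TZVP on geometries from B3LYP-D3(BJ)/def2-SVP in the gas phase and a barrier is counted from the complex of the two partners. Of the two orbital pairings, the gap from the HOMO of partner B to the LUMO of partner A at B3LYP-D3(BJ)/def2-SVP, 3.7 eV, is smaller than the gap from the HOMO of partner A to the LUMO of partner B at B3LYP-D3(BJ)/def2-SVP, 5.0 eV. Across the whole step the calculation arrives at a reaction energy of -34.3 kcal/mol between the minima at the two ends of the path, in free energy (low modes after Grimme, 1 M) at ωB97M-V/def2-TZVP//B3LYP-D3(BJ)/def2-SVP in the gas phase. For the height of the step it gives a barrier of 18.8 kcal/mol above the complex of the two partners, in free energy (low modes after Grimme, 1 M) at ωB97M-V/def2-TZVP//B3LYP-D3(BJ)/def2-SVP in the gas phase. The blind forecast of 18.0 kcal/mol for the barrier in free energy (low modes after Grimme, 1 M) above the complex of the two partners at ωB97M-V/def2-TZVP//B3LYP-D3(BJ)/def2-SVP in the gas phase proved 0.8 kcal/mol too low, which counts as a hit.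

Next come the geometries. The optimised saddle point has C3-C2 at 2.25 Å at the transition state. The forecast of 2.20 Å for C3-C2 proved 0.05 Å too short, which counts as a hit. The closed ring has C3-C2 at 1.54 Å at the product end of the path. On the sulfur side the saddle point has S8-C6 at 2.55 Å at the transition state. The forecast of 2.55 Å for S8-C6 proved exactly right, which counts as a hit. The closed ring there has S8-C6 at 1.86 Å at the product end of the path.

How far have the bonds come at the saddle point? The charges are IAO charges and the bond orders are of Wiberg's kind, in the IAO basis, at B3LYP-D3(BJ)/def2-SVP. Of the two forming bonds, the bond order of S8-C6 at the transition state, 0.35, is larger than that of C3-C2, 0.28. The two drawn multiple bonds stand at a C3-N7 bond order of 2.14 at the transition state and a C2-C6 bond order of 1.48. On S8 the calculation places -0.11 e on S8 at the reactant end of the path beside 0.05 e on S8 at the transition state. On C3 it places 0.12 e on C3 at the reactant end of the path beside 0.12 e on C3 at the transition state. C3-C2 has covered 29% of the way to its product bond order, and S8-C6 has covered 36% of the way to its product bond order. By bond order, C3-C2 is thus less advanced than the forecaster expected, and it trails S8-C6. On average the two forming bonds stand at 33% of their change in bond order, with a synchronicity of 0.89 at the transition state. The blind forecast that the transition state would be early holds: this is an early transition state.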